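`CC(C)C[C:3](C)(C)[c:4]1[n:1][o:7][c:5](=O)[o:2]1`

The question is what stands on each side of this step, which bonds between its labelled atoms are new on the product side, and which are gone.

C3 carries two methyl groups and an isobutyl group, and it is joined to C4. The step as drawn is `CC(C)C[C:3](C)(C)[c:4]1[n:1][o:7][c:5](=O)[o:2]1>>CC(C)C[C:3](C)(C)[N:1]=[C:4]=[O:2].O=[C:5]=[O:7]`. As drawn, from left to right, this step is a loss of carbon dioxide from a dioxazolone to an isocyanate (the Lossen type).

The left side is one molecule, built on a five-membered ring of two carbons, two oxygens and one nitrogen. In that ring C4 is bonded to N1 and O2, C5 is bonded to O2 and O7, and N1 is bonded to O7; C5 also carries an oxygen outside the ring. The right side is two molecules. In the isocyanate, N1 carries C3 and is joined to C4, which carries O2 as a terminal oxygen. Carbon dioxide holds C5, O7 and the outer oxygen of C5.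

C3-N1 is the new bond: C3 passes from C4 to N1 with its three carbon groups. C3-C4, N1-O7 and C5-O2 break, and the ring opens. C4-O2 rises to a double bond, and O7-C5 rises to a double bond. C3 carries no hydrogen: its neighbours are four carbons in the reactant, and three carbons and N1 in the isocyanate.

Both levels are run on one set of geometries, from B3LYP-D3(BJ)/def2-SVP; each reaction energy is taken between the separate, relaxed molecules of the two sides; the comparison is of electronic energies in the gas phase. The reaction energy of this step is -40.3 kcal/mol at B3LYP-D3(BJ)/def2-SVP, -44.9 kcal/mol at B3LYP-D3(BJ)/def2-TZVP: the reaction energy shifts by -4.6 kcal/mol. Within the class, over 256 counted steps, the shift has its median at -3.9 kcal/mol; -4.5 kcal/mol to -3.5 kcal/mol holds eight of ten; this step is among those counted and lies under that span. Given a further step of the class, the estimate of the reaction energy at B3LYP-D3(BJ)/def2-TZVP is the value at B3LYP-D3(BJ)/def2-SVP less 3.9 kcal/mol, usually to within 0.6 kcal/mol (how far the span above reaches from its median); what the margin covers is the shift's spread among the counted steps, not the error of either level. On this step: -40.3 kcal/mol less 3.9 kcal/mol gives -44.2 kcal/mol; the calculation at B3LYP-D3(BJ)/def2-TZVP has -44.9 kcal/mol, 0.7 kcal/mol away, outside the margin.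

How often such an estimate holds was counted on some computed cases of the class; for further cases it may hold less often.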